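The bonds to name in `C[Si](C)(C)C[C@H:6]1[CH2:4][CH2:7][C:9]1=O>>C[Si](C)(C)C[CH:6]=[C:9]=O.[CH2:4]=[CH2:7]` are C6-C4 and C7-C9, and both break. The step drawn here, read from left to right, is a [2+2] cycloreversion of a cyclobutanone to a ketene and an alkene. The left side is a single molecule, with a ring of four carbons, one of which is a carbonyl carbon. In that ring C9 is the carbonyl carbon, double-bonded to its oxygen and single-bonded to C6 and C7. C4 and C7 are plain methylene carbons, each with two hydrogens, and C4 links C7 to C6. C6 bears one hydrogen and a trimethylsilylmethyl group, whose methylene carbon joins it to the silicon, and C6 is the one stereocentre drawn. The right side holds two separate molecules. One is ethene, made of C4 and C7 alone, and there C4-C7 rises to a double bond. The other is the ketene, where C6-C9 rises to a double bond, and C9 stands between C6 and the oxygen with a double bond on each side. C6 in the ketene has one hydrogen and the trimethylsilylmethyl group, and as a doubly bonded carbon it is a stereocentre no longer. Neither of these double bonds joins a new pair of atoms: both pairs are already bonded in the ring. Only the level of the energy changes: the geometries are those of B3LYP-D3(BJ)/def2-SVP; by reaction energy is meant the difference between the separate, relaxed molecules of the two sides; the comparison is of electronic energies in the gas phase. From B3LYP-D3(BJ)/def2-SVP to B3LYP-D3(BJ)/def2-TZVP this step's reaction energy goes from 32.3 kcal/mol to 24.5 kcal/mol: a shift of -7.8 kcal/mol. Within the class, over 53 counted steps, the shift has a median of -6.6 kcal/mol, eight of ten from -7.3 kcal/mol to -6.1 kcal/mol; among those counted, this step lies under that span. As to a further step of the class, its reaction energy at B3LYP-D3(BJ)/def2-SVP less 6.6 kcal/mol stands for the one at B3LYP-D3(BJ)/def2-TZVP; the margin is 0.7 kcal/mol, that span's farthest reach from its median; what the margin covers is the shift's spread among the counted steps, not the error of either level. Worked on this step, 32.3 kcal/mol less 6.6 kcal/mol makes 25.7 kcal/mol; the value computed at B3LYP-D3(BJ)/def2-TZVP is 24.5 kcal/mol; the difference, 1.2 kcal/mol, is outside the margin.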